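The ring of reacting atoms at the transition state holds five atoms, and they come from the two molecules in `CC[N-:5]/[N+:9](C)=[N:4]/C.CO[C:6]#[CH:1]>>CC[N:5]1[N:9](C)[N:4](C)[CH:1]=[C:6]1OC`. On the left stands `CC[N-:5]/[N+:9](C)=[N:4]/C`, a chain of three nitrogens. Read along it: N5 carries the ethyl group and a formal negative charge, N9 in the middle carries a methyl group and a formal positive charge, and N4 at the other end carries a methyl group and is drawn with a double bond to N9. The second molecule is `CO[C:6]#[CH:1]`: two carbons joined by a triple bond, C6 with the methoxy group on it and C1 with a hydrogen.

The two ends of the alkyne carry different groups, so the two ends of the nitrogen chain can pair with them in two ways. The drawn product pairs N5 with C6 and N4 with C1. Two bonds form, N4-C1 and N5-C6. N4-N9 drops to a single bond and C1-C6 drops to a double bond. Nothing breaks away: every atom of both molecules turns up in `CC[N:5]1[N:9](C)[N:4](C)[CH:1]=[C:6]1OC`. That product is a ring of five atoms as drawn, three nitrogens in a row and two carbons. Each atom keeps its group: the ethyl group on N5, the methyl groups on N9 and N4, the methoxy group on C6 and the hydrogen on C1. The product is drawn neutral, and the plus and minus that the chain carried on neighbouring nitrogens are gone. The question now is how high the barrier to this ring closure is.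

Energies are electronic, at B3LYP-D3(BJ)/def2-SVP; the barrier is counted from the complex of the two partners; each number in a solvent rests on single points at the gas-phase geometries and is set against the gas phase; 0.5 kcal/mol or less counts as about the same. The calculation gives the step a barrier of 20.3 kcal/mol in the gas phase. The conductor-like model raises the barrier by 1.3 kcal/mol in acetonitrile and raises it by 0.7 kcal/mol in toluene. SMD raises the barrier by 0.7 kcal/mol in acetonitrile and lowers it by 0.2 kcal/mol in toluene: the second counts as about the same as in the gas phase. Between the conductor-like model and SMD the barrier differs most for toluene: by 0.9 kcal/mol, SMD's being the lower. The charges are IAO charges. The labelled atoms are the three chain nitrogens N5, N9 and N4 and the two alkyne carbons C1 and C6, and at them N4-C1 and N5-C6 form, N4-N9 drops to a single bond and C1-C6 drops to a double bond. At the transition state the labelled atoms bear 0.33 e less charge, signs aside, than at the reactant end of the path. Take 100 steps computed alike whose labelled atoms bear over 0.10 e less charge, signs aside, at the transition state: acetonitrile in the conductor-like model lowers the barrier in 31 of them, leaves it about the same in 35 and raises it in 34; this step is among the 34 with the higher barrier; in SMD acetonitrile raises this step's barrier.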